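`COC(=O)[C:8](S(C)(=O)=O)=[N+:7]=[N-:3].Cl[C:9]#[CH:6]>>COC(=O)[C@:8]1(S(C)(=O)=O)[N:7]=[N:3][C:9](Cl)=[CH:6]1`

`COC(=O)[C:8](S(C)(=O)=O)=[N+:7]=[N-:3].CO[C:9]#[CH:6]>>COC(=O)[C@:8]1(S(C)(=O)=O)[N:7]=[N:3][C:9](OC)=[CH:6]1`

The two reactions shown share their class: either one, taken from left to right as drawn, is a 1,3-dipolar cycloaddition of a diazo compound to an alkyne.

Both reactions start from one and the same diazo compound. Its carbon C8 carries a methyl ester group and a methylsulfonyl group, and the diazo unit runs from C8 through N7 to N3, with a formal plus charge on N7 and a formal minus charge on N3. The partner on the left-hand side is a terminal alkyne, with hydrogen on C6 and the varied group on C9. The right-hand side of each reaction is a single molecule, a five-membered ring of C8, N7, N3, C9 and C6, and it carries no formal charges. Two bonds stand there that the left-hand side lacks: C8-C6 and N3-C9. C8-N7, drawn double in the diazo compound, drops to a single bond. C6-C9, drawn triple in the alkyne, is drawn double in the ring. The chloro member has a chlorine atom on C9, and the methoxy member has a methoxy group there; that is the one change between the members. On the left-hand side this group sits on an alkyne carbon and on the right-hand side on a ring carbon. Either way it stands directly on C9, an atom whose bonds change: C9 takes the new bond to N3 and is one end of C6-C9.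

Right-hand side less left-hand side, taken between the separate, relaxed molecules of the two sides: that is either member's reaction energy; which member has the lower, that is the more negative, reaction energy is said only for differences above 1.0 kcal/mol; structures are not part of the comparison: reactants and products are those optimised at B3LYP-D3(BJ)/def2-SVP for both levels; neither the kind of energy nor the medium changes: each number is an electronic reaction energy in the gas phase. The chloro member has a reaction energy of -46.5 kcal/mol at B3LYP/def2-SVP, the methoxy member one of -53.1 kcal/mol; the methoxy member's reaction energy is the lower of the two, by 6.6 kcal/mol. Taken at B3LYP-D3(BJ)/def2-SVP, the reaction energy is -54.4 kcal/mol in the chloro member's case and -61.2 kcal/mol in the methoxy member's; the difference comes to 6.8 kcal/mol, and the lower value belongs to the methoxy member. The methoxy member's reaction energy less the chloro member's equals the energy of an exchange on paper, in which the methoxy member's reaction runs forwards and the chloro member's backwards. As the level changes, the chloro member's reaction energy shifts by -7.9 kcal/mol, the methoxy member's by -8.1 kcal/mol; the difference between the two changes by 0.2 kcal/mol, from -6.6 kcal/mol to -6.8 kcal/mol. In this class, where 566 pairs of 491 reactions are counted, signs aside, the median is 6.8 kcal/mol for a reaction energy's shift and 0.8 kcal/mol for a difference's change, and 1.6 kcal/mol bounds the change in eight pairs out of ten; ranking is possible at B3LYP/def2-SVP for 415 pairs: at B3LYP-D3(BJ)/def2-SVP the ranking comes out the same in 372, opposite in 7, too close to call in 36; this pair was itself counted for the class. If a pair is a new one of this class, take the difference at B3LYP-D3(BJ)/def2-SVP to be its value at B3LYP/def2-SVP: within 1.6 kcal/mol of that value eight times out of ten; the ranking is kept in 372 of 415 ranked pairs; single reaction energies are shifted at least twice as much, 6.8 kcal/mol against 0.8 kcal/mol in the median; what is measured is the change of level, not the error of either level. The rule, applied to this pair, misses by 0.2 kcal/mol, within the 1.6 kcal/mol allowed; and the methoxy member keeps the lower reaction energy from B3LYP/def2-SVP to B3LYP-D3(BJ)/def2-SVP.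

How often such an estimate holds was counted on some computed cases of the class; for further cases it may hold less often.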